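Two small molecules stand on the drawing, one with an ethyl group at one end and a methyl group at the other, the second with a cyano group on each alkene carbon: `CC[C:9]#[N+:8][N-:1]C.N#C/[CH:7]=[CH:2]/C#N>>CC[C:9]1=[N:8][N:1](C)[C@H:2](C#N)[C@H:7]1C#N`. Take the left-hand molecule atom by atom. C9 carries the ethyl group and is triple-bonded to N8. N8 sits in the middle of the chain and bears a formal plus charge. N1 bears a formal minus charge and carries the methyl group. So this is a nitrile imine, a three-atom chain with a carbon at one end and a nitrogen at the other.

In the right-hand molecule, C7 and C2 are joined by a double bond. Each carries one hydrogen and one cyano group, and the two cyano groups stand across the double bond from each other as drawn. Both ends of this alkene look the same, so swapping C7 and C2 gives the same connectivity. The carbon end of the chain has to find one alkene carbon, and the nitrogen end has to find the other.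

Now read across the arrow. The product holds a five-membered ring of C9, N8, N1, C2 and C7. C9-C7 is a new bond, and N1-C2 is a new bond. C9-N8 drops to a double bond, and C7-C2 drops to a single bond. The formal charges are gone from the product as drawn. The ethyl group stays on C9, the methyl group stays on N1, and C2 and C7 each keep their hydrogen and cyano group, now as stereocentres. Every atom of the two starting molecules ends up in the product. How high is the barrier to this ring closure?

Energies are electronic, at B3LYP-D3(BJ)/def2-SVP; the barrier is counted from the complex of the two partners; each number in a solvent rests on single points at the gas-phase geometries and is set against the gas phase; 0.5 kcal/mol or less counts as about the same. For this ring closure the calculation gives a barrier of 2.7 kcal/mol in the gas phase. For acetonitrile, the conductor-like model lowers the barrier by 1.5 kcal/mol; SMD lowers it by 1.4 kcal/mol. For toluene, the conductor-like model lowers the barrier by 0.8 kcal/mol; SMD lowers it by 0.5 kcal/mol: the second counts as about the same as in the gas phase. Acetonitrile leaves the barrier 0.7 kcal/mol below where toluene leaves it, both in the conductor-like model. By charge is meant the IAO charge. The labelled atoms are C9, N8 and N1 of the three-atom chain and C7 and C2 of the alkene; C9-C7 and N1-C2 form, C9-N8 drops to a double bond and C7-C2 drops to a single bond. The labelled atoms bear about as much charge, whatever its sign, at the transition state as at the reactant end of the path: within 0.10 e. Take the 8,461 steps computed alike whose labelled atoms bear about as much charge, signs aside, at the transition state, within 0.10 e: in every 100 of them acetonitrile in the conductor-like model lowers the barrier in 54, leaves it about the same in 33 and raises it in 13; this step is among the 54 with the lower barrier; in SMD acetonitrile lowers this step's barrier.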